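Student: Here is the step: `CC(C)(C)O[C@:4](Oc1ccccc1)([N@@H+:2](Cc1ccc2ccccc2c1)C[C@H]1[C@@H]2CN(c3ncc(C(=O)NO)cn3)C[C@@H]21)[O-:6].c1cc[nH:5][c:11](=[O:3])c1>>c1(ccccc1)O[C@@:4]([OH:6])(OC(C)(C)C)[N:2](C[C@H]1[C@H]2[C@@H]1CN(C2)c1ncc(C(NO)=O)cn1)Cc1cc2ccccc2cc1.[OH:3][c:11]1[n:5]cccc1`. How high is its barrier, and what does its transition state look like?

Tutor: The forecaster thought that the separated charges of the adduct would be very poorly stabilised in the gas phase. The change drawn is a proton relay via 2-pyridone that turns a zwitterionic tetrahedral adduct into the neutral one.

Let us read the drawing slowly. In the reactant, C4 carries O6, which bears the negative charge, and N2, which bears the positive charge and H2. C4 also carries a tert-butoxy group and a phenoxy group. N2 also carries a naphthylmethyl group and a methylene group. That methylene is joined to a three-membered ring fused to a five-membered ring, whose nitrogen holds a pyrimidine with a hydroxamic acid group. The other partner is the pyridone, with H5 on the ring nitrogen N5 and O3 on C11. Two bonds form, O6-H5 and H2-O3, and two break, N2-H2 and N5-H5. In the product the former H5 is bonded to O6 and the former H2 to O3, and N5 bears no hydrogen.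

How high should the barrier be? The forecaster judged the alkoxide oxygen to be a strong base and the ammonium to be unusually acidic. It reasoned that neutralising the charges would release a great deal of energy. That release should exceed the supposed small cost of moving to the pyridine tautomer, which the forecaster mistook for the less favoured one; in the gas phase the free hydroxypyridine is slightly more stable than the pyridone. The forecaster expected a strongly exothermic step to have a low barrier.

Where should H5 sit at the transition state? The forecaster reasoned that the alkoxide would be the strongest driving force. H5 should therefore move first and lie somewhat nearer O6 than N5. The forecaster assumed that a stretched oxygen-hydrogen bond would be shorter than the matching nitrogen-hydrogen distance.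

Now to the calculation. The coordinates and energies rest on OrbMol v2 (a neural network potential). Counting starts at the minimum on the reactant side, in gas-phase electronic energy; at the reactant end the molecules form a single complex. Over the whole step, the calculation yields a reaction energy that comes to -1.3 kcal/mol from start to end of the path, where the products remain together as one complex. At this level, and measured from complex to complex, the step is less exothermic than the forecaster expected. The partners face a barrier that comes to 5.1 kcal/mol. The blind forecast of 3.0 kcal/mol for the barrier proved 2.1 kcal/mol too low. A single conformer and arrangement of the partners was followed, and a lower one may exist.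

The other proton, H2, shows N2-H2 measuring 1.05 Å at the reactant end and an N2-H2 distance of 1.10 Å at the saddle. On the O3 side stand an H2-O3 distance of 1.48 Å in the transition structure and an H2-O3 distance of 1.00 Å in the path's last minimum. GFN2-xTB gave the Wiberg bond orders. For H2 the computation shows N2-H2 with a bond order of 0.68 in the transition structure and H2-O3 with a bond order of 0.20. At C4 and C11 the computed structure has C4-O6 with a bond order of 1.12 and O3-C11 with a bond order of 1.39.

Turn to H5, where the computation yields N5-H5 with a bond order of 0.35 and O6-H5 with a bond order of 0.51. Take N5-H5, with N5-H5 at 1.05 Å at the start of the path and an N5-H5 distance of 1.36 Å in the transition structure. The guess of 1.30 Å for N5-H5 came out 0.06 Å too short. Look at O6-H5 now, with an O6-H5 distance of 0.99 Å at the path's product end and an O6-H5 distance of 1.14 Å at the saddle point. The forecast of 1.18 Å for O6-H5 proved 0.04 Å too long. The potential was built to copy ωB97M-V/def2-TZVPD. A shift fitted to DFT on similar steps lowered the energy of the saddle point by three tenths of a kcal/mol. Zero-point energy is left out of the electronic energies, while a hydrogen moves in this step.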